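A: In `CC[S@:5]([CH2:4][CH3:9])=[N:2]C(=O)c1cccc(C#N)c1>>[CH2:9]=[CH2:4].CC[S:5][NH:2]C(=O)c1cccc(C#N)c1` the bond to make is H9-N2, and the bonds to break are H9-C9 and C4-S5.

B: And the two carbons that leave the sulfur?

A: C9-C4 rises to a double bond, while S5-N2 drops to a single bond.

B: The step drawn here, read from left to right, is a syn elimination of a sulfilimine over five centres, the nitrogen taking the beta hydrogen, giving an alkene and a sulfenamide.

A: The saddle point and the minima on both sides were optimised at B3LYP-D3(BJ)/def2-SVP, and each further level is a single point on those geometries.

B: Then what stands open? How high is the barrier at each level, what reaction energy does each give, and how far does each barrier lie from the one at the geometry's own level?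

A: For the energies, unless the sentence names something else, read every energy as electronic energy at B3LYP-D3(BJ)/def2-SVP in the gas phase and every barrier as measured from the reactant at its lowest located minimum. In the calculation, carrying the sulfilimine over the saddle point takes a barrier of 26.7 kcal/mol above the reactant at its lowest located minimum, in electronic energy at B3LYP-D3(BJ)/def2-SVP in the gas phase.

B: And the two sides of the step?

A: For the sulfilimine going to the alkene and the sulfenamide, the calculation has a reaction energy of 4.3 kcal/mol between the separate, relaxed molecules of the two sides, in electronic energy at B3LYP-D3(BJ)/def2-SVP in the gas phase.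

B: Now B3LYP/6-31G(d). What does the saddle point cost there?

A: On those geometries the sulfilimine meets a barrier of 30.1 kcal/mol above the reactant at its lowest located minimum, in electronic energy at B3LYP/6-31G(d)//B3LYP-D3(BJ)/def2-SVP in the gas phase. For the products the calculation yields a reaction energy of 2.7 kcal/mol between the separate, relaxed molecules of the two sides, in electronic energy at B3LYP/6-31G(d)//B3LYP-D3(BJ)/def2-SVP in the gas phase.

B: And the shift?

A: Set against B3LYP-D3(BJ)/def2-SVP, B3LYP/6-31G(d)//B3LYP-D3(BJ)/def2-SVP raises the barrier, counted from the reactant at its lowest located minimum, by 3.4 kcal/mol; both barriers are in electronic energy in the gas phase.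

B: Take ωB97X-D/def2-SVP next. Which barrier comes with it?

A: The sulfilimine meets a barrier of 31.3 kcal/mol above the reactant at its lowest located minimum, in electronic energy at ωB97X-D/def2-SVP//B3LYP-D3(BJ)/def2-SVP in the gas phase. Its conversion to the alkene and the sulfenamide carries a reaction energy of 4.2 kcal/mol between the separate, relaxed molecules of the two sides, in electronic energy at ωB97X-D/def2-SVP//B3LYP-D3(BJ)/def2-SVP in the gas phase.

B: How far is that from the geometry's own level?

A: Set against B3LYP-D3(BJ)/def2-SVP, ωB97X-D/def2-SVP//B3LYP-D3(BJ)/def2-SVP raises the barrier, counted from the reactant at its lowest located minimum, by 4.6 kcal/mol; both barriers are in electronic energy in the gas phase.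

B: Now change the basis set and take ωB97X-D/def2-TZVP. What stands at the saddle point?

A: On those geometries the calculation places there a barrier of 36.0 kcal/mol above the reactant at its lowest located minimum, in electronic energy at ωB97X-D/def2-TZVP//B3LYP-D3(BJ)/def2-SVP in the gas phase. Between the two sides of the step it has a reaction energy of 8.1 kcal/mol between the separate, relaxed molecules of the two sides, in electronic energy at ωB97X-D/def2-TZVP//B3LYP-D3(BJ)/def2-SVP in the gas phase.

B: And its shift?

A: Set against B3LYP-D3(BJ)/def2-SVP, ωB97X-D/def2-TZVP//B3LYP-D3(BJ)/def2-SVP raises the barrier, counted from the reactant at its lowest located minimum, by 9.3 kcal/mol; both barriers are in electronic energy in the gas phase.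

B: That leaves ωB97M-V/def2-TZVP. What does the sulfilimine face there?

A: On the same geometries it faces a barrier of 36.9 kcal/mol above the reactant at its lowest located minimum, in electronic energy at ωB97M-V/def2-TZVP//B3LYP-D3(BJ)/def2-SVP in the gas phase. The products come with a reaction energy of 8.4 kcal/mol between the separate, relaxed molecules of the two sides, in electronic energy at ωB97M-V/def2-TZVP//B3LYP-D3(BJ)/def2-SVP in the gas phase.

B: And the shift for this one?

A: Set against B3LYP-D3(BJ)/def2-SVP, ωB97M-V/def2-TZVP//B3LYP-D3(BJ)/def2-SVP raises the barrier, counted from the reactant at its lowest located minimum, by 10.2 kcal/mol; both barriers are in electronic energy in the gas phase.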